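As drawn, the diene `Cl[C:8]1=[CH:4][CH:5]=[CH:2]C1` is a five-membered ring with a chlorine on the diene terminus C8, while the other terminus, C2, carries only hydrogen. Its partner `CNC(=O)[CH:9]=[CH2:6]` has the methylamide carbonyl on C9 and an unsubstituted methylene end at C6. In the product `CNC(=O)[C@@H:9]1[C@:8]2(Cl)C[C@@H:2]([CH:5]=[CH:4]2)[CH2:6]1` two new bonds are present, C8-C9 and C2-C6. The chlorine ends up on a bridgehead next to the carbon that bears the amide group. The reacting atoms form a ring of six at the transition state, whose shape is exo, with the amide carbonyl s-cis to the reacting C6-C9 double bond.

The forecaster reasoned that a diene locked in its ring would pay nothing to reach the reactive form. It reasoned that the amide carbonyl would draw electron density from the alkene and that the chlorine would donate weakly into the diene. Against this, the forecaster thought that the chlorine next to the forming bond at C8 would get in the way of the incoming amide carbon. For the reaction energy, the forecaster argued that trading two pi bonds for two sigma bonds should release a good deal of energy, and it expected the quaternary bridgehead to take something back.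

A convention comes before any value: barriers are counted from the separated molecules; unless something else is named they are given in electronic energy, in the gas phase, at ωB97M-V/def2-TZVP//B3LYP-D3(BJ)/def2-SVP. For this saddle point the calculation gives a barrier in electronic energy above the separated molecules at ωB97M-V/def2-TZVP//B3LYP-D3(BJ)/def2-SVP in the gas phase that comes to 12.6 kcal/mol. On the height of the climb, the blind forecast of 19.0 kcal/mol for the barrier in electronic energy above the separated molecules at ωB97M-V/def2-TZVP//B3LYP-D3(BJ)/def2-SVP in the gas phase was 6.4 kcal/mol too high. The energy of the bicyclic product is the second quantity, and it appears as a reaction energy in electronic energy between the separate, relaxed molecules of the two sides at ωB97M-V/def2-TZVP//B3LYP-D3(BJ)/def2-SVP in the gas phase that comes to -33.1 kcal/mol. The blind forecast of -32.0 kcal/mol for the reaction energy in electronic energy between the separate, relaxed molecules of the two sides at ωB97M-V/def2-TZVP//B3LYP-D3(BJ)/def2-SVP in the gas phase was 1.1 kcal/mol too high, which counts as a hit.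

The same saddle point can also be referred to the complex that the two molecules form before they react, which yields a barrier in electronic energy above the complex of the two partners at ωB97M-V/def2-TZVP//B3LYP-D3(BJ)/def2-SVP in the gas phase that comes to 19.0 kcal/mol. At the level of the geometry itself, counted from the complex of the two partners the barrier in electronic energy at B3LYP-D3(BJ)/def2-SVP in the gas phase is 9.4 kcal/mol higher than counted from the separated molecules. One caution: in a basis of this size each partner borrows the other's basis functions once the two are close, which lowers the complex and the transition state by a few kcal/mol against the separated molecules (basis-set superposition).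

Next the level of theory is varied on fixed geometries: with the saddle point and the minima on both sides kept as optimised at B3LYP-D3(BJ)/def2-SVP, the barrier in electronic energy above the separated molecules in the gas phase comes to 5.6 kcal/mol at B3LYP-D3(BJ)/def2-SVP, 6.0 kcal/mol at B3LYP-D3(BJ)/6-31G(d), 12.2 kcal/mol at M06-2X/def2-TZVP, 3.2 kcal/mol at PBE0-D3(BJ)/def2-SVP and 12.6 kcal/mol at ωB97M-V/def2-TZVP. Against the geometry's own level, going from B3LYP-D3(BJ)/def2-SVP to M06-2X/def2-TZVP//B3LYP-D3(BJ)/def2-SVP, in electronic energy in the gas phase, raises the barrier, counted from the separated molecules, by 6.7 kcal/mol. In the other direction, going from B3LYP-D3(BJ)/def2-SVP to PBE0-D3(BJ)/def2-SVP//B3LYP-D3(BJ)/def2-SVP, in electronic energy in the gas phase, lowers the barrier, counted from the separated molecules, by 2.3 kcal/mol. The change of basis set alone is a separate case: going from B3LYP-D3(BJ)/def2-SVP to B3LYP-D3(BJ)/6-31G(d)//B3LYP-D3(BJ)/def2-SVP, in electronic energy in the gas phase, moves the barrier, counted from the separated molecules, by 0.4 kcal/mol, which counts as about the same.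

The medium is taken up at the end. For toluene, going from the gas phase to the SMD (solvation model based on density) continuum model of toluene at B3LYP-D3(BJ)/def2-SVP, in electronic energy, raises the barrier, counted from the separated molecules, by 2.0 kcal/mol. For acetonitrile, going from the gas phase to the SMD (solvation model based on density) continuum model of acetonitrile at B3LYP-D3(BJ)/def2-SVP, in electronic energy, raises the barrier, counted from the separated molecules, by 2.6 kcal/mol.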